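`Fc1ccc([N:1]=[N+:9]=[N-:2])cc1.Br[C:7]#[CH:6]`

The aryl ring with its fluorine sits on N1 of `Fc1ccc([N:1]=[N+:9]=[N-:2])cc1`. N9 is the middle atom of that chain and N2 is its free end. In `Br[C:7]#[CH:6]`, the bromine sits on C7 and the hydrogen on C6. I write the step out: `Fc1ccc([N:1]=[N+:9]=[N-:2])cc1.Br[C:7]#[CH:6]>>Fc1ccc(-[n:1]2[n:9][n:2][cH:6][c:7]2Br)cc1`. As drawn, from left to right, this step is a 1,3-dipolar cycloaddition of an azide to an alkyne. Two bonds form, N1-C7 and N2-C6. The new ring has five atoms: N1, N9, N2, C6 and C7. The bromine ends up on the ring carbon next to N1.

What would a forecaster make of this from the structures alone? The forecaster reasoned that the azide would have to bend and both pi systems would have to distort before the new bonds could form. It reasoned that the fluorophenyl group and the bromine would ease this slightly. It expected the bromine beside the aryl-bearing nitrogen to make this orientation costlier than the other one. The forecaster reasoned that trading two pi bonds for two sigma bonds in the new ring would release much energy. It expected the bromine and the aryl group side by side to take some of that back.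

Now I need a convention: unless something else is named, an energy here is an electronic energy at ωB97M-V/def2-TZVP on geometries from B3LYP-D3(BJ)/def2-SVP in the gas phase and a barrier is counted from the separated molecules. The step faces a barrier that comes to 19.9 kcal/mol in electronic energy above the separated molecules at ωB97M-V/def2-TZVP//B3LYP-D3(BJ)/def2-SVP in the gas phase. On the height itself, the blind forecast of 21.0 kcal/mol for the barrier in electronic energy above the separated molecules at ωB97M-V/def2-TZVP//B3LYP-D3(BJ)/def2-SVP in the gas phase was 1.1 kcal/mol too high, which counts as a hit.

I commit to that as my starting point and change the kind of energy one term at a time. Zero-point energy comes first, and the step has a barrier that comes to 20.3 kcal/mol in electronic energy with zero-point energy above the separated molecules at ωB97M-V/def2-TZVP//B3LYP-D3(BJ)/def2-SVP in the gas phase. At B3LYP-D3(BJ)/def2-SVP in the gas phase, electronic energy with zero-point energy in place of electronic energy moves the barrier, counted from the separated molecules, by 0.4 kcal/mol: the two values count as about the same.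

The enthalpy of activation is the heat content of the saddle point minus that of the separated molecules, with zero-point and thermal motion included. I write down a barrier that comes to 19.9 kcal/mol in enthalpy above the separated molecules at ωB97M-V/def2-TZVP//B3LYP-D3(BJ)/def2-SVP in the gas phase. At B3LYP-D3(BJ)/def2-SVP in the gas phase, enthalpy in place of electronic energy moves the barrier, counted from the separated molecules, by 0.0 kcal/mol: the two values count as about the same.

Free energy is my next term. Here I find a barrier that comes to 31.1 kcal/mol in free energy (harmonic, 1 atm) above the separated molecules at ωB97M-V/def2-TZVP//B3LYP-D3(BJ)/def2-SVP in the gas phase. At B3LYP-D3(BJ)/def2-SVP in the gas phase, free energy (harmonic, 1 atm) in place of electronic energy raises the barrier, counted from the separated molecules, by 11.2 kcal/mol.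

Then I treat the low modes differently. That version is a barrier that comes to 32.0 kcal/mol in free energy (low modes after Grimme, 1 atm) above the separated molecules at ωB97M-V/def2-TZVP//B3LYP-D3(BJ)/def2-SVP in the gas phase.

The standard state remains. With harmonic modes I get a barrier that comes to 29.2 kcal/mol in free energy (harmonic, 1 M) above the separated molecules at ωB97M-V/def2-TZVP//B3LYP-D3(BJ)/def2-SVP in the gas phase. With the Grimme treatment I get a barrier that comes to 30.1 kcal/mol in free energy (low modes after Grimme, 1 M) above the separated molecules at ωB97M-V/def2-TZVP//B3LYP-D3(BJ)/def2-SVP in the gas phase. At B3LYP-D3(BJ)/def2-SVP in the gas phase, free energy (low modes after Grimme, 1 M) in place of electronic energy raises the barrier, counted from the separated molecules, by 10.2 kcal/mol.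

Where does the step lead? The path ends with a reaction energy that comes to -69.6 kcal/mol in electronic energy between the minima at the two ends of the path at ωB97M-V/def2-TZVP//B3LYP-D3(BJ)/def2-SVP in the gas phase. The geometry method gives a reaction energy that comes to -66.9 kcal/mol in electronic energy between the minima at the two ends of the path at B3LYP-D3(BJ)/def2-SVP in the gas phase. The final figure is a reaction energy that comes to -73.7 kcal/mol in electronic energy between the separate, relaxed molecules of the two sides at ωB97M-V/def2-TZVP//B3LYP-D3(BJ)/def2-SVP in the gas phase. The blind forecast of -58.0 kcal/mol for the reaction energy in electronic energy between the separate, relaxed molecules of the two sides at ωB97M-V/def2-TZVP//B3LYP-D3(BJ)/def2-SVP in the gas phase was 15.7 kcal/mol too high.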